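`C[C@@H]1[C@H](c2ccccc2)[C@@H:5]2[CH:9]=[CH:8][C@H:2]1[C:4](=O)[O:3]2`

The bicyclic lactone has a bridge running from C2 to C5. C2 carries the carbonyl carbon C4 and stands next to the ring carbon bearing the methyl group. C5 carries the ring oxygen O3 and stands next to the ring carbon bearing the phenyl group. The double bond C8-C9 links the two bridgeheads on the other side. The step as drawn is `C[C@@H]1[C@H](c2ccccc2)[C@@H:5]2[CH:9]=[CH:8][C@H:2]1[C:4](=O)[O:3]2>>O=[C:4]=[O:3].C[C@@H]1[C@H](c2ccccc2)[CH:5]=[CH:9][CH:8]=[CH:2]1`. As drawn, from left to right, this step is a retro-Diels-Alder loss of carbon dioxide from the bicyclic adduct of a 2-pyrone and an alkene. Two bonds break, C2-C4 and C5-O3. O3-C4 rises to a double bond, which completes carbon dioxide. C2-C8 and C9-C5 each rise to a double bond, and C8-C9 drops to a single bond.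

The forecaster expected the methyl and phenyl groups to shave a small amount off the barrier. The forecaster reasoned that the departure of a very stable linear triatomic would ease the barrier relative to an all-carbon case. The forecaster reasoned that the loss of one carbon-carbon and one carbon-oxygen single bond would be repaid by the exceptionally strong second pi bond of carbon dioxide and a new conjugated pi bond. The opening of the bicyclic skeleton should help further, and the electronic energy should go clearly downhill.

A number for the barrier needs a convention: the level is ωB97M-V/def2-TZVP//B3LYP-D3(BJ)/def2-SVP in the gas phase and the energies are given in electronic energy, unless something else is named; a barrier is counted from the reactant at its lowest located minimum. The calculation finds a barrier in electronic energy above the reactant at its lowest located minimum at ωB97M-V/def2-TZVP//B3LYP-D3(BJ)/def2-SVP in the gas phase that comes to 38.3 kcal/mol. The blind forecast of 31.0 kcal/mol for the barrier in electronic energy above the reactant at its lowest located minimum at ωB97M-V/def2-TZVP//B3LYP-D3(BJ)/def2-SVP in the gas phase lies 7.3 kcal/mol under the calculated value.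

One saddle point can be quoted with several numbers, and the kinds of energy form a ladder. The ladder starts with a barrier in electronic energy with zero-point energy above the reactant at its lowest located minimum at ωB97M-V/def2-TZVP//B3LYP-D3(BJ)/def2-SVP in the gas phase that comes to 35.8 kcal/mol. Its next rung is a barrier in enthalpy above the reactant at its lowest located minimum at ωB97M-V/def2-TZVP//B3LYP-D3(BJ)/def2-SVP in the gas phase that comes to 36.2 kcal/mol. The ladder then arrives at a barrier in free energy (harmonic, 1 atm) above the reactant at its lowest located minimum at ωB97M-V/def2-TZVP//B3LYP-D3(BJ)/def2-SVP in the gas phase that comes to 35.2 kcal/mol.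

The treatment of low modes after Grimme places the entropy of each vibration between that of a harmonic oscillator and that of a free rotor, the closer to the rotor the softer the vibration, while zero-point energy and enthalpy stay harmonic. That treatment yields a barrier in free energy (low modes after Grimme, 1 atm) above the reactant at its lowest located minimum at ωB97M-V/def2-TZVP//B3LYP-D3(BJ)/def2-SVP in the gas phase that comes to 35.4 kcal/mol. The change of standard state brings a barrier in free energy (low modes after Grimme, 1 M) above the reactant at its lowest located minimum at ωB97M-V/def2-TZVP//B3LYP-D3(BJ)/def2-SVP in the gas phase that comes to 35.4 kcal/mol.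

Back in electronic energy, with the saddle point and the minima on both sides kept as optimised at B3LYP-D3(BJ)/def2-SVP, the barrier in electronic energy above the reactant at its lowest located minimum in the gas phase comes to 31.5 kcal/mol at B3LYP-D3(BJ)/def2-SVP, 40.7 kcal/mol at M06-2X/6-31G(d), 38.9 kcal/mol at M06-2X/def2-TZVP, 35.6 kcal/mol at ωB97X-D/6-311+G(d,p) and 38.3 kcal/mol at ωB97M-V/def2-TZVP.

Solvent comes last. Going from the gas phase to a conductor-like polarizable continuum model of acetonitrile at B3LYP-D3(BJ)/def2-SVP, in electronic energy, lowers the barrier, counted from the reactant at its lowest located minimum, by 2.3 kcal/mol.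

The path leads on to the products. It closes with a -5.9 kcal/mol reaction energy in electronic energy between the minima at the two ends of the path at ωB97M-V/def2-TZVP//B3LYP-D3(BJ)/def2-SVP in the gas phase. Full separation brings a -2.9 kcal/mol reaction energy in electronic energy between the separate, relaxed molecules of the two sides at ωB97M-V/def2-TZVP//B3LYP-D3(BJ)/def2-SVP in the gas phase. As for the energy of the whole step, the blind forecast of -14.0 kcal/mol for the reaction energy in electronic energy between the separate, relaxed molecules of the two sides at ωB97M-V/def2-TZVP//B3LYP-D3(BJ)/def2-SVP in the gas phase lies 11.1 kcal/mol under the calculated value.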